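`[F:5][C:6][F:7].CC(C)(c1ccccc1)[C:8]#[CH:4]>>CC(C)(c1ccccc1)[C:8]1=[CH:4][C:6]1([F:5])[F:7]`

`[F:5][C:6][F:7].CC(C)(c1ccccc1F)[C:8]#[CH:4]>>CC(C)(c1ccccc1F)[C:8]1=[CH:4][C:6]1([F:5])[F:7]`

The two reactions shown share their class: either one, taken from left to right as drawn, is an addition of a singlet carbene to an alkyne (a cyclopropene forms).

In the phenyl member and the 2-fluorophenyl member alike, the left-hand side holds two separate molecules. One is a carbene whose carbon, C6, bears F5 and F7. The other is a terminal alkyne: C4 carries a hydrogen, and C8 carries a carbon that has no hydrogen of its own. That carbon bears two methyl groups and the one group that differs between the members. The right-hand side of each reaction is a single molecule with a three-membered ring. The ring atoms are C4, C6 and C8. Two bonds are new on the right-hand side, C6-C4 and C6-C8. No bond between these atoms is gone: C4-C8, triple on the left-hand side, is double on the right-hand side. The group that differs is a phenyl group in the phenyl member and a 2-fluorophenyl group in the 2-fluorophenyl member, where a fluorine atom replaces the hydrogen on a ring carbon adjacent to the ring carbon that carries the methyl-bearing carbon. This group stands on none of the atoms C4, C6 and C8. The methyl-bearing carbon separates it from C8 on both sides of each reaction, so the group is further off than next to an atom whose bonds change. Three carbon atoms lie between the fluorine atom and C8.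

Lower means further towards the negative; at 1.0 kcal/mol or less apart, two reaction energies are too close to call; the same structures, those optimised at B3LYP-D3(BJ)/def2-SVP, are used at both levels; neither the kind of energy nor the medium changes: each number is an electronic reaction energy in the gas phase; right-hand side less left-hand side, taken between the separate, relaxed molecules of the two sides: that is either member's reaction energy.

Taken at B3LYP/def2-SVP, the reaction energy is -54.8 kcal/mol in the phenyl member's case and -53.4 kcal/mol in the 2-fluorophenyl member's, so that the phenyl member lies 1.4 kcal/mol lower.

At B3LYP-D3(BJ)/def2-SVP, -58.6 kcal/mol is computed as the reaction energy of the phenyl member, -57.2 kcal/mol as that of the 2-fluorophenyl member, so that the phenyl member lies 1.4 kcal/mol lower.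

Run the 2-fluorophenyl member's reaction forwards and the phenyl member's backwards, on paper: the energy of that exchange is the 2-fluorophenyl member's reaction energy less the phenyl member's.

The step from B3LYP/def2-SVP to B3LYP-D3(BJ)/def2-SVP changes the reaction energy of the phenyl member by -3.8 kcal/mol and that of the 2-fluorophenyl member by -3.8 kcal/mol: the difference stays at +1.4 kcal/mol, the same to the tenth.

For 249 counted pairs from 147 reactions of the class, the median shift of a reaction energy is 4.6 kcal/mol in size, the median change of a difference 0.3 kcal/mol; eight in ten differences change by 0.8 kcal/mol or less; a lower member can be named at B3LYP/def2-SVP in 67 pairs: at B3LYP-D3(BJ)/def2-SVP the same member is lower in 54, the other in 1, and the call is too close in 12; this pair was itself counted for the class.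

Looking ahead to the next pair of this class, take the difference at B3LYP-D3(BJ)/def2-SVP to be its value at B3LYP/def2-SVP: within 0.8 kcal/mol of that value eight times out of ten; the ranking is kept in 54 of 67 ranked pairs; a difference changes by 0.3 kcal/mol in the median, a reaction energy on its own shifts by 4.6 kcal/mol: at least twice as much; what is measured is the change of level, not the error of either level.

The rule holds exactly here: the difference is the same to the tenth at both settings; and the phenyl member keeps the lower reaction energy from B3LYP/def2-SVP to B3LYP-D3(BJ)/def2-SVP.

How often such an estimate holds was counted on some computed cases of the class; for further cases it may hold less often.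

On the same geometries the more reliable ωB97M-V/def2-TZVP gives reaction energies of -51.0 kcal/mol for the phenyl member and -50.6 kcal/mol for the 2-fluorophenyl member. By those values the two reaction energies are too close to rank.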